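Let us draw what we have on the board. `Cl[C:9]([CH:4]=[CH2:7])=[CH2:8]` carries its chlorine on C9, an inner carbon of the chain, with the methylene end C8 on one side and C4 on the other, and C4 is bonded to the methylene end C7. Its partner `C1CC1[CH:5]=[O:1]` has a cyclopropyl group on the aldehyde carbon C5, and C5 is doubly bonded to O1. So the open ends of the chain are C7 and C8, and the two ends of the other molecule are C5 and O1.

Two new bonds must form, and we see two ways to pair the ends. In the para pairing C7-C5 and C8-O1 form, as in `Cl[C:9]([CH:4]=[CH2:7])=[CH2:8].C1CC1[CH:5]=[O:1]>>Cl[C:9]1=[CH:4][CH2:7][C@@H:5](C2CC2)[O:1][CH2:8]1`. In the meta pairing C8-C5 and C7-O1 form, as in `Cl[C:9]([CH:4]=[CH2:7])=[CH2:8].C1CC1[CH:5]=[O:1]>>Cl[C:9]1=[CH:4][CH2:7][O:1][C@@H:5](C2CC2)[CH2:8]1`. With either pairing C4-C9 rises to a double bond, while C7-C4, C9-C8 and C5-O1 each drop to a single bond. Each pairing then goes by two names, endo and exo, and C5 becomes a stereocentre. We write `ClC1=CC[C@@H](C2CC2)OC1` for the exo para path and `ClC1=CCO[C@@H](C2CC2)C1` for the endo meta path, then `ClC1=CC[C@H](C2CC2)OC1` for the endo para path and `ClC1=CCO[C@H](C2CC2)C1` for the exo meta path. Within each pairing these drawings are mirror images, and the hand drawn is arbitrary, since each path gives both enantiomers. In all four the reacting atoms form a ring of six atoms at the transition state.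

What might one foresee from these drawings alone? The forecaster reasoned that the chlorine would push electron density onto its neighbour C8. The forecaster reasoned that C8 would then be the more nucleophilic end and would seek the electrophilic carbon C5, the meta pairing. The forecaster expected that the para pairing would suffer from a mismatched polarization. The forecaster judged that the cyclopropyl group would meet C4 and C9 in the endo arrangement and would find open space in the exo one. The forecaster expected that each exo path would lie below its endo partner. The forecaster expected that the regiochemistry would be the larger effect, and that both meta paths would lie below both para paths.

The level is ωB97M-V/def2-TZVP//B3LYP-D3(BJ)/def2-SVP in the gas phase and the energies are given in electronic energy, unless something else is named; a barrier is counted from the separated molecules. For the four barriers, the blind forecast that the barriers would rise in the order the exo meta path, the endo meta path, the exo para path and the endo para path does not hold: in rising order of the barrier in electronic energy above the separated molecules at ωB97M-V/def2-TZVP//B3LYP-D3(BJ)/def2-SVP in the gas phase: the endo meta path, 27.1 kcal/mol; the exo meta path, 28.7 kcal/mol; the endo para path, 29.9 kcal/mol; the exo para path, 31.3 kcal/mol.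

Now we walk each path to its saddle point. By bond order is meant the Wiberg bond order in the IAO basis, at B3LYP-D3(BJ)/def2-SVP. We begin with the exo para path, which shows lengths of 2.09 Å for C7-C5 and 1.97 Å for C8-O1 at the transition state of the exo para path. The two forming bonds have made 42% of their change in bond order on average. At the transition state of the exo para path, C7-C5 and C8-O1 are about equally far along, with a synchronicity of 0.95 at the transition state of the exo para path.

Next on the board, the endo meta path has lengths of 2.05 Å for C8-C5 and 2.00 Å for C7-O1 at the transition state of the endo meta path, with a synchronicity of 0.88 at the transition state of the endo meta path. The two forming bonds have made 43% of their change in bond order on average at the transition state of the endo meta path.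

We move on to the endo para path, with lengths of 2.05 Å for C7-C5 and 1.97 Å for C8-O1 at the transition state of the endo para path and a synchronicity of 0.94 at the transition state of the endo para path. The two forming bonds have made 44% of their change in bond order on average at the transition state of the endo para path.

The exo meta path brings lengths of 2.07 Å for C8-C5 and 2.00 Å for C7-O1 at the transition state of the exo meta path, along with a synchronicity of 0.89 at the transition state of the exo meta path. The two forming bonds have made 42% of their change in bond order on average at the transition state of the exo meta path. The transition state is central in all four paths.

Where do the four paths end up? In rising order of the reaction energy in electronic energy between the separate, relaxed molecules of the two sides at ωB97M-V/def2-TZVP//B3LYP-D3(BJ)/def2-SVP in the gas phase: the endo meta path, -25.6 kcal/mol, and the exo meta path, -25.6 kcal/mol, and the endo para path, -25.2 kcal/mol, and the exo para path, -25.2 kcal/mol, about the same.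

Now we can set the paths against one another. Between the two meta paths, the endo meta path is favoured over the exo meta path, of the paths computed. For the size of that gap, the barrier in electronic energy above the separated molecules at ωB97M-V/def2-TZVP//B3LYP-D3(BJ)/def2-SVP in the gas phase of the exo meta path lies 1.6 kcal/mol above that of the endo meta path. Staying with the two endo paths, the barrier in electronic energy above the separated molecules at ωB97M-V/def2-TZVP//B3LYP-D3(BJ)/def2-SVP in the gas phase of the endo meta path lies 2.8 kcal/mol below that of the endo para path. Bringing in the exo para path, the barrier in electronic energy above the separated molecules at ωB97M-V/def2-TZVP//B3LYP-D3(BJ)/def2-SVP in the gas phase of the exo para path lies 4.2 kcal/mol above that of the endo meta path.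

One last look at the four barriers. Here we have a 26.8 kcal/mol barrier in electronic energy above the separated molecules at B3LYP-D3(BJ)/def2-SVP in the gas phase on the exo para path and a 22.3 kcal/mol barrier in electronic energy above the separated molecules at B3LYP-D3(BJ)/def2-SVP in the gas phase on the endo meta path. Beside these stand a 25.1 kcal/mol barrier in electronic energy above the separated molecules at B3LYP-D3(BJ)/def2-SVP in the gas phase on the endo para path and a 24.1 kcal/mol barrier in electronic energy above the separated molecules at B3LYP-D3(BJ)/def2-SVP in the gas phase on the exo meta path.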